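The forecaster could see the structures, the list of changing bonds, the level and the medium, and no number of the calculation. The drawn step is `O=[S:5]1(=O)[CH2:1][CH:3]=[CH:6][C@@H:8]1c1cccc(F)c1>>O=[S:5]=O.Fc1cccc(/[CH:8]=[CH:6]\[CH:3]=[CH2:1])c1`. The reactant `O=[S:5]1(=O)[CH2:1][CH:3]=[CH:6][C@@H:8]1c1cccc(F)c1` is a five-membered ring made of S5, C1, C3, C6 and C8. S5 carries two oxygen atoms and is bonded to C1 and C8. C1 is a plain methylene carbon, C8 carries the fluorophenyl ring, and C3 and C6 share the ring's double bond. The products are sulfur dioxide, `O=[S:5]=O`, and the diene `[CH2:1]=[CH:3]/[CH:6]=[CH:8]\c1cccc(F)c1`, with the fluorophenyl ring on C8. So C1-S5 and C8-S5 break, C3-C6 drops to a single bond, and C1-C3 and C6-C8 each rise to a double bond.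

The forecaster pictured sulfur leaving in one concerted event. It reasoned that the two bonds to S5 would differ. The forecaster argued that the ring on C8 would spread out any radical or partial charge character developing there. It therefore expected C8-S5 to be the longer bond at the transition state, and it guessed a value for each of the two lengths. The forecaster reasoned that losing sulfur dioxide from such a ring would need heating. It thought the activation at C8 should bring the barrier down somewhat from that of the parent ring, and it guessed a single figure on that reasoning. The forecaster judged that the transition state would be central, with both bonds stretched beyond a normal single bond, the diene not yet planar and the sulfur fragment still interacting strongly.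

Now the calculation. The saddle point carries a single imaginary frequency of 320i cm-1, and the path has a single stage. For the energies, what follows is electronic energy at PBE0-D3(BJ)/def2-TZVP on geometries from B3LYP-D3(BJ)/def2-SVP in the gas phase wherever nothing else is named, with each barrier counted from the reactant at its lowest located minimum. The climb comes to a barrier of 32.4 kcal/mol in electronic energy above the reactant at its lowest located minimum at PBE0-D3(BJ)/def2-TZVP//B3LYP-D3(BJ)/def2-SVP in the gas phase. The blind forecast of 30.0 kcal/mol for the barrier in electronic energy above the reactant at its lowest located minimum at PBE0-D3(BJ)/def2-TZVP//B3LYP-D3(BJ)/def2-SVP in the gas phase lies 2.4 kcal/mol under the calculated value. For the whole step, the calculation has a reaction energy of 21.9 kcal/mol in electronic energy between the separate, relaxed molecules of the two sides at PBE0-D3(BJ)/def2-TZVP//B3LYP-D3(BJ)/def2-SVP in the gas phase.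

Next, the bond between sulfur and the methylene end. The optimised geometries have C1-S5 at 1.84 Å at the reactant end of the path and C1-S5 at 2.23 Å at the transition state. The forecast of 2.30 Å for C1-S5 is 0.07 Å longer than the calculated value and counts as a hit. Then the bond to the ring-bearing carbon. Here the path has C8-S5 at 1.89 Å at the reactant end of the path and C8-S5 at 2.49 Å at the transition state. The forecast of 2.55 Å for C8-S5 is 0.06 Å longer than the calculated value and counts as a hit. Comparing the two, C1-S5 at the transition state, 2.23 Å, is shorter than C8-S5, 2.49 Å. In the motion across the saddle point, C1-S5 makes up 65% of the stretching of the two breaking bonds in the imaginary mode, and C8-S5 makes up 35% of the stretching of the two breaking bonds in the imaginary mode.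

Bond orders are Wiberg bond orders in the IAO basis and charges are IAO charges, at B3LYP-D3(BJ)/def2-SVP. How far have the bonds come by the saddle point? The two breaking bonds show C1-S5 with a bond order of 0.39 at the transition state and C8-S5 with a bond order of 0.25. Along the carbon chain the calculation has C1-C3 with a bond order of 1.34, C6-C8 with a bond order of 1.35 and C3-C6 with a bond order of 1.52. At sulfur there is S5 with a charge of 1.89 e at the reactant end of the path and S5 with a charge of 1.49 e at the transition state. In terms of progress, C1-S5 stands at 48% of its change in bond order, and C8-S5 stands at 66% of its change in bond order. The two breaking bonds have made 57% of their change in bond order on average, alongside a synchronicity of 0.84 at the transition state. As for the overall shape, the blind forecast that the transition state would be central holds: the transition state is central.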